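`O=[N+]([O-])c1cccc([C:1]#[N+:5][O-:2])c1.CC(=O)[C:8]#[CH:3]`

We begin with a ring of five atoms on the board: C1, N5 and O2 from one molecule, C3 and C8 from the other. Here is the reaction that closes it: `O=[N+]([O-])c1cccc([C:1]#[N+:5][O-:2])c1.CC(=O)[C:8]#[CH:3]>>CC(=O)[c:8]1[o:2][n:5][c:1](-c2cccc([N+](=O)[O-])c2)[cH:3]1`. As drawn, from left to right, this step is a 1,3-dipolar cycloaddition of a nitrile oxide to an alkyne.

Let us read the structures. C1 carries the nitrophenyl ring and is bonded to N5, which is bonded to O2. In the second molecule C8 carries the acetyl group and C3 carries a hydrogen, and these two carbons share a triple bond as drawn. Two bonds form: C1-C3 and O2-C8. In the product, O2 and C8 are neighbours in the ring, and so are C1 and C3, with the acetyl group on C8 and the nitrophenyl ring on C1.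

We have one saddle point between these two ends, and we want to say how high it is. From where do we measure that height? How far apart do the possible starting points lie? And what happens to the number when we keep the geometries and change the level of theory?

We need a convention before any energy goes on the board: unless the sentence names something else, read every energy as electronic energy at ωB97M-V/def2-TZVP on geometries from B3LYP-D3(BJ)/def2-SVP in the gas phase and every barrier as measured from the separated molecules. On that footing, the saddle point carries an 11.9 kcal/mol barrier in electronic energy above the separated molecules at ωB97M-V/def2-TZVP//B3LYP-D3(BJ)/def2-SVP in the gas phase.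

The separated molecules are one zero. The minimum at the reactant end of the path, the complex of the two partners, is another. Counted from there, the calculation finds an 18.6 kcal/mol barrier in electronic energy above the complex of the two partners at ωB97M-V/def2-TZVP//B3LYP-D3(BJ)/def2-SVP in the gas phase. How far apart are the two zeros at the level of the geometries? Counted from the complex of the two partners the barrier in electronic energy at B3LYP-D3(BJ)/def2-SVP in the gas phase is 9.2 kcal/mol higher than counted from the separated molecules. Keep basis-set superposition in mind: with a double-zeta basis, partners that sit close use each other's basis functions, so the complex and the saddle point both come out a few kcal/mol too low relative to the separated molecules.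

Now we keep every geometry as it stands. Only the method for the energy changes. On the geometries optimised at B3LYP-D3(BJ)/def2-SVP, the saddle point's and those of the minima on both sides, the barrier in electronic energy above the separated molecules in the gas phase comes to 7.2 kcal/mol at B3LYP-D3(BJ)/def2-SVP, 9.7 kcal/mol at B3LYP-D3(BJ)/def2-TZVP, 11.1 kcal/mol at M06-2X/6-31G(d), 12.7 kcal/mol at ωB97X-D/6-311+G(d,p) and 11.9 kcal/mol at ωB97M-V/def2-TZVP. We take the shifts pair by pair. Set against B3LYP-D3(BJ)/def2-SVP, B3LYP-D3(BJ)/def2-TZVP//B3LYP-D3(BJ)/def2-SVP raises the barrier, counted from the separated molecules, by 2.5 kcal/mol; both barriers are in electronic energy in the gas phase. Moving along the board, set against B3LYP-D3(BJ)/def2-SVP, M06-2X/6-31G(d)//B3LYP-D3(BJ)/def2-SVP raises the barrier, counted from the separated molecules, by 3.9 kcal/mol; both barriers are in electronic energy in the gas phase. At the end of the row, set against B3LYP-D3(BJ)/def2-SVP, ωB97X-D/6-311+G(d,p)//B3LYP-D3(BJ)/def2-SVP raises the barrier, counted from the separated molecules, by 5.5 kcal/mol; both barriers are in electronic energy in the gas phase.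

Where does the step lead? The product is `CC(=O)c1cc(-c2cccc([N+](=O)[O-])c2)no1`. The path has a reaction energy of -82.6 kcal/mol in electronic energy between the minima at the two ends of the path at ωB97M-V/def2-TZVP//B3LYP-D3(BJ)/def2-SVP in the gas phase. We also have a reaction energy of -77.2 kcal/mol in electronic energy between the minima at the two ends of the path at B3LYP-D3(BJ)/def2-SVP in the gas phase.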